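`C[S@@+:1]([CH2-:7])[CH2:6][CH2:8]c1cccc(C#N)c1`

The ring of atoms in which the bonds change has five members, S1, C7, H8, C8 and C6, and the reaction as drawn is `C[S@@+:1]([CH2-:7])[CH2:6][CH2:8]c1cccc(C#N)c1>>C[S:1][CH3:7].N#Cc1cccc([CH:8]=[CH2:6])c1`. As drawn, from left to right, this step is an alpha',beta elimination of a free sulfonium ylide over five centres, the ylide carbon taking the beta hydrogen, giving an alkene and a sulfide.

The left side holds one molecule, `[CH2-:7][S@+:1](C)[CH2:6][CH2:8]c1cccc(C#N)c1`, a neutral sulfonium ylide. Its sulfur S1 carries a formal positive charge, and the directly bonded methylene carbon C7 carries a formal negative charge. A methyl group is the remaining substituent on S1. A two-carbon chain links S1 to the benzene ring: C6 is the methylene carbon bonded to S1, and C8 is the benzylic carbon. C8 bears H8, a second hydrogen and the ring, on which a cyano group stands meta to C8.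

The right side holds two molecules, the sulfide `C[S:1][CH3:7]` and the alkene `[CH2:6]=[CH:8]c1cccc(C#N)c1`. One bond is new on the product side: H8-C7, which makes C7 a methyl carbon of the sulfide. In the sulfide, S1 and C7 have no formal charge. Two bonds are gone: H8-C8 from the chain and C6-S1 between the chain and the sulfur. C8-C6 rises to a double bond, with C6 as the methylene end of the alkene.

The level is B3LYP-D3(BJ)/def2-SVP in the gas phase, for geometries and harmonic frequencies too; the class is one in which one molecule becomes two; for both reaction energies the reactant side's energy is taken off the product side's: a difference between the separate, relaxed molecules of the two sides; free energies are for ideal gases at 298.15 K, each species at 1 atm. The correction of this step is -13.0 kcal/mol: its reaction energy is -32.1 kcal/mol in electronic energy and -45.1 kcal/mol in free energy. By itself the entropy term is -12.1 kcal/mol: each of the two products has translation and rotation of its own, where the one reactant had a single share; beside the entropy term stands -0.9 kcal/mol of zero-point energy and thermal enthalpy. Across all classes, over 8,144 computed steps in which one molecule becomes two (none larger than 24 non-hydrogen atoms), the corrections have their median at -15.1 kcal/mol; -17.1 kcal/mol to -13.3 kcal/mol holds four in five; for a step whose class is not counted, that gives: electronic reaction energy less 15.1 kcal/mol, margin 2.0 kcal/mol. The margin is too narrow for some kinds of splitting, though, which take off about 18 kcal/mol. Among 50 counted steps of this class the median correction is -12.9 kcal/mol; -13.6 kcal/mol to -11.8 kcal/mol holds four in five; the step told here stands inside that range. With the class known, take 12.9 kcal/mol off a further step's electronic reaction energy to get the one in free energy, with a margin of 1.1 kcal/mol, as far as that range reaches from the median; a margin here is on the correction alone, not on the reaction energy's own accuracy. This step by the coarser rule: -47.2 kcal/mol, against -45.1 kcal/mol from the calculation, a gap of 2.1 kcal/mol, outside that rule's margin of 2.0 kcal/mol. The class's rule, worked likewise: -32.1 kcal/mol less 12.9 kcal/mol gives -45.0 kcal/mol, 0.1 kcal/mol from the computed -45.1 kcal/mol, inside the class's margin of 1.1 kcal/mol; on this step the class's rule is the closer of the two.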